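On seeing `CC(C)[c:2]1[n:1][n:6](C2CC2)[c:3](=O)[o:9]1>>CC(C)[C:2]#[N+:1][N-:6]C1CC1.O=[C:3]=[O:9]`, the forecaster thought of a ring falling apart.

As drawn, from left to right, this step is a loss of carbon dioxide from a 1,3,4-oxadiazol-2(3H)-one to a nitrile imine.

What is there to break? The reactant `CC(C)[c:2]1[n:1][n:6](C2CC2)[c:3](=O)[o:9]1` is a five-membered ring. C2 bears the isopropyl group, N6 bears the cyclopropyl group, and C3 bears the carbonyl oxygen outside the ring. N1 stands between C2 and N6, and O9 stands between C2 and C3. Two ring bonds break, C2-O9 and N6-C3, and the drawing marks no bond that forms. On the right stands `CC(C)[C:2]#[N+:1][N-:6]C1CC1`, with a triple bond between C2 and N1, a formal plus on N1 and a formal minus on N6. Beside it stands carbon dioxide, `O=[C:3]=[O:9]`, which holds C3 and O9.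

How should the two breaking bonds share the work? The forecaster reasoned that C2-O9 should be the one far along toward rupture. It expected this because O9 was attached to a carbonyl carbon eager to become part of linear carbon dioxide. The forecaster argued that the developing triple bond to N1 and the isopropyl group should support C2 as it lost the oxygen. The forecaster judged N6-C3 to be an amide-like bond with partial double-bond character. That bond should lag and should stretch moderately into the range of clear breaking.

How costly should the step be, and where on the path should the saddle point sit? The forecaster reasoned that a stable heterocycle giving a high-energy dipole and a stable gas should cost much electronic energy. It concluded that the transition state should resemble the products and lie late. The forecaster guessed one figure for the barrier from these same structures.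

How long are the breaking bonds at the saddle point? Start with the bond between the ring carbon and the ring oxygen. The calculation has C2-O9 at 1.36 Å at the reactant end of the path and C2-O9 at 2.52 Å at the transition state. The forecast of 2.05 Å for C2-O9 is 0.47 Å shorter than the calculated value.

Now for the other ring bond, the one between the nitrogen and the carbonyl carbon. The optimised structures give N6-C3 at 1.37 Å at the reactant end of the path and N6-C3 at 1.69 Å at the transition state. The forecast of 1.72 Å for N6-C3 is 0.03 Å longer than the calculated value and counts as a hit.

How far has each bond travelled along its own change by that point? Lengths are one measure and bond orders are another. Charges are IAO charges and bond orders are Wiberg bond orders in the IAO basis, at B3LYP-D3(BJ)/def2-SVP. The transition state carries C2-O9 with a bond order of 0.09 at the transition state and N6-C3 with a bond order of 0.58. C2-O9 has made 91% of its change in bond order, and N6-C3 has made 51% of its change in bond order. On average the two breaking bonds stand at 71% of their change in bond order. The blind forecast that the transition state would be late holds: the saddle point is late.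

Does the path break up into parts, and in what sequence do the bonds move? Along the path the bonds change in one stage, with a synchronicity of 0.71 at the transition state. As for the sequence, along the path N6-C3 lags behind C2-O9.

What do the ring bonds that survive look like at this point? Elsewhere in the ring the transition state has C2-N1 with a bond order of 2.24 at the transition state, C3-O9 with a bond order of 1.60 and N1-N6 with a bond order of 1.28.

Where does the charge sit on the atoms of the two breaking bonds? The ring carbon C2 shows a charge of 0.31 e on C2 at the reactant end of the path and a charge of 0.19 e on C2 at the transition state. The ring oxygen O9 shows a charge of -0.31 e on O9 at the reactant end of the path and a charge of -0.53 e on O9 at the transition state. On the other breaking bond, N6 shows a charge of -0.06 e on N6 at the reactant end of the path and a charge of -0.13 e on N6 at the transition state. The carbonyl carbon C3 shows a charge of 0.53 e on C3 at the reactant end of the path and a charge of 0.58 e on C3 at the transition state.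

What remains is the energy, starting with the balance of the whole step. Energies are given in electronic energy with zero-point energy at PBE0-D3(BJ)/def2-TZVP//B3LYP-D3(BJ)/def2-SVP in the gas phase and a barrier is counted from the reactant at its lowest located minimum, unless something else is named. For the two sides of the drawing the calculation arrives at a reaction energy that comes to 46.7 kcal/mol between the separate, relaxed molecules of the two sides, in electronic energy with zero-point energy at PBE0-D3(BJ)/def2-TZVP//B3LYP-D3(BJ)/def2-SVP in the gas phase.

Does a continuum around the molecule touch the climb? The barrier, counted from the reactant at its lowest located minimum, falls by 1.7 kcal/mol on the way from the gas phase into the SMD (solvation model based on density) continuum model of toluene, at B3LYP-D3(BJ)/def2-SVP, in electronic energy. The barrier, counted from the reactant at its lowest located minimum, falls by 3.8 kcal/mol on the way from the gas phase into the SMD (solvation model based on density) continuum model of acetonitrile, at B3LYP-D3(BJ)/def2-SVP, in electronic energy.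

How high is the pass itself, level by level? The barrier in electronic energy with zero-point energy above the reactant at its lowest located minimum in the gas phase, always with the saddle point and the minima on both sides as optimised at B3LYP-D3(BJ)/def2-SVP, comes to 50.7 kcal/mol at B3LYP-D3(BJ)/def2-SVP, 56.5 kcal/mol at ωB97M-V/def2-TZVP, 54.2 kcal/mol at ωB97X-D/6-311+G(d,p), 55.6 kcal/mol at ωB97X-D/def2-TZVP and 55.4 kcal/mol at PBE0-D3(BJ)/def2-TZVP. The blind forecast of 38.0 kcal/mol for the barrier in electronic energy with zero-point energy above the reactant at its lowest located minimum at PBE0-D3(BJ)/def2-TZVP//B3LYP-D3(BJ)/def2-SVP in the gas phase lies 17.4 kcal/mol under the calculated value.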